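What happens in `FC(F)C[C:5]#[CH:1].C[S:6][OH:4]>>C[S@@:6](/[CH:1]=[CH:5]/CC(F)F)=[O:4]`, and how high is the barrier?

C5-H4 and C1-S6 have to be made, and O4-H4 has to be broken. As drawn, from left to right, this step is a syn addition of a sulfenic acid to an alkyne over five centres, giving the vinyl sulfoxide. The alkyne `[CH:1]#[C:5]CC(F)F` has its triple bond at the end of the chain: C1 bears one hydrogen, and C5 bears a methylene group that leads on to a carbon with two fluorines. The sulfenic acid `C[S:6][OH:4]` has a methyl group and O4 on S6, and H4 on O4. The two new bonds go to the two alkyne carbons, S6 to the terminal C1 and H4 to the inner C5, and both S6 and H4 come from the one molecule. In the vinyl sulfoxide `C[S@:6](=[O:4])/[CH:1]=[CH:5]/CC(F)F`, C5-C1 drops to a double bond, with S6 and the methylene group trans across it. C1 now bears S6, C5 now bears the former H4, and S6 bears a double-bonded O4 and is a stereocentre as drawn.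

The two barriers are taken from the separated molecules; one level serves throughout, B3LYP-D3(BJ)/def2-SVP, for geometries and harmonic frequencies too; free energies are for ideal gases at 1 atm each, 298.15 K; in this class two molecules meet at the saddle point. To the electronic barrier are added the changes in zero-point energy and thermal enthalpy and the entropy term, which is minus the temperature times the change in entropy. On this step a correction of +10.7 kcal/mol links the electronic barrier, 9.0 kcal/mol, to the barrier in free energy, 19.7 kcal/mol. Taken alone the entropy term amounts to +12.3 kcal/mol; joining two freely moving molecules into one unit at the saddle point trades translation and rotation for vibration. Among 338 steps of this class the correction runs from +9.4 kcal/mol to +12.2 kcal/mol in four cases of five, with +10.7 kcal/mol as its median; the step told here lies inside that range. Once 10.7 kcal/mol was added, the electronic barrier came within the margin, 1.5 kcal/mol, of the barrier in free energy in at least four of five counted steps; estimate a further step likewise. On this step the rule predicts 19.7 kcal/mol, the calculation finds 19.7 kcal/mol, 0.0 kcal/mol away, inside the margin.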